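Student: How much does the barrier of this rearrangement differ from one level of theory to another?

Tutor: Start with the ring of six reacting atoms at the saddle point, and read it off the reaction as drawn: `Cc1ccc(/[CH:8]=[CH:2]/[C:9](C)(C)[S:5][C:1]#[N:6])cc1>>Cc1ccc([C@H:8]([CH:2]=[C:9](C)C)[N:6]=[C:1]=[S:5])cc1`. Going round that ring, we meet N6, C1, S5, C9, C2 and C8. In the reactant, S5 is bonded to C9, which carries two methyl groups, and to C1, the carbon of the cyano group. The aryl ring stands on C8, at the far end of the carbon-carbon double bond. Now read across the arrow. N6-C8 forms and S5-C9 breaks. In the same step, C2-C8 drops to a single bond, C1-N6 drops from a triple to a double bond, C9-C2 rises to a double bond and C1-S5 rises to a double bond.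

As drawn, from left to right, this step is a [3,3]-sigmatropic rearrangement of an allylic cyanate or thiocyanate to an isocyanate or isothiocyanate.

The saddle point and the minima on both sides were optimised at B3LYP-D3(BJ)/def2-SVP in the gas phase, and each other level is a single point on those structures. How high is the barrier at the geometry's own level? What does each single point do to that number? And what becomes of the energy of the product relative to the reactant?

Some ground rules for the numbers: energies are given in electronic energy at B3LYP-D3(BJ)/def2-SVP in the gas phase and a barrier is counted from the reactant at its lowest located minimum, unless something else is named. Take the shifts one at a time, keeping levels with a shared name side by side. With B3LYP-D3(BJ)/def2-SVP as the reference, B3LYP/6-31G(d)//B3LYP-D3(BJ)/def2-SVP moves the barrier, counted from the reactant at its lowest located minimum, by no more than 0.1 kcal/mol, in electronic energy in the gas phase: the two values count as about the same. Within that family of names, a change of basis set brings us to the next one: with B3LYP-D3(BJ)/def2-SVP as the reference, B3LYP/def2-SVP//B3LYP-D3(BJ)/def2-SVP gives a barrier, counted from the reactant at its lowest located minimum, that is 1.4 kcal/mol higher, in electronic energy in the gas phase. Now a new family of names begins: with B3LYP-D3(BJ)/def2-SVP as the reference, ωB97X-D/6-311+G(d,p)//B3LYP-D3(BJ)/def2-SVP gives a barrier, counted from the reactant at its lowest located minimum, that is 6.5 kcal/mol higher, in electronic energy in the gas phase. Its second member comes with another basis set: with B3LYP-D3(BJ)/def2-SVP as the reference, ωB97X-D/def2-SVP//B3LYP-D3(BJ)/def2-SVP gives a barrier, counted from the reactant at its lowest located minimum, that is 7.3 kcal/mol higher, in electronic energy in the gas phase. One name stands on its own at the end: with B3LYP-D3(BJ)/def2-SVP as the reference, ωB97M-V/def2-TZVP//B3LYP-D3(BJ)/def2-SVP gives a barrier, counted from the reactant at its lowest located minimum, that is 8.9 kcal/mol higher, in electronic energy in the gas phase.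

Now for the barriers themselves, in that same order. The reference is a 13.3 kcal/mol barrier at B3LYP-D3(BJ)/def2-SVP in the gas phase, in electronic energy, above the reactant at its lowest located minimum. The opening single point gives a 13.4 kcal/mol barrier at B3LYP/6-31G(d)//B3LYP-D3(BJ)/def2-SVP in the gas phase, in electronic energy, above the reactant at its lowest located minimum. Its neighbour in the family gives a 14.7 kcal/mol barrier at B3LYP/def2-SVP//B3LYP-D3(BJ)/def2-SVP in the gas phase, in electronic energy, above the reactant at its lowest located minimum. The new family opens with a 19.8 kcal/mol barrier at ωB97X-D/6-311+G(d,p)//B3LYP-D3(BJ)/def2-SVP in the gas phase, in electronic energy, above the reactant at its lowest located minimum. Its second member gives a 20.6 kcal/mol barrier at ωB97X-D/def2-SVP//B3LYP-D3(BJ)/def2-SVP in the gas phase, in electronic energy, above the reactant at its lowest located minimum. The sequence closes with a 22.2 kcal/mol barrier at ωB97M-V/def2-TZVP//B3LYP-D3(BJ)/def2-SVP in the gas phase, in electronic energy, above the reactant at its lowest located minimum.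

The reaction energies come in the same sequence, so you can set each beside its barrier. The reference has a reaction energy of -7.5 kcal/mol at B3LYP-D3(BJ)/def2-SVP in the gas phase, in electronic energy, between the reactant and the product, each at its lowest located minimum. Next stands a reaction energy of -7.3 kcal/mol at B3LYP/6-31G(d)//B3LYP-D3(BJ)/def2-SVP in the gas phase, in electronic energy, between the reactant and the product, each at its lowest located minimum. Then comes a reaction energy of -9.2 kcal/mol at B3LYP/def2-SVP//B3LYP-D3(BJ)/def2-SVP in the gas phase, in electronic energy, between the reactant and the product, each at its lowest located minimum. The new family starts with a reaction energy of -5.6 kcal/mol at ωB97X-D/6-311+G(d,p)//B3LYP-D3(BJ)/def2-SVP in the gas phase, in electronic energy, between the reactant and the product, each at its lowest located minimum. Its second member has a reaction energy of -9.1 kcal/mol at ωB97X-D/def2-SVP//B3LYP-D3(BJ)/def2-SVP in the gas phase, in electronic energy, between the reactant and the product, each at its lowest located minimum. Closing the sequence is a reaction energy of -1.6 kcal/mol at ωB97M-V/def2-TZVP//B3LYP-D3(BJ)/def2-SVP in the gas phase, in electronic energy, between the reactant and the product, each at its lowest located minimum.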